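Student: If I quote a barrier for this step, how much of that number belongs to the level of theory?

Tutor: Start with the drawing, and with what sits on the atoms that react: `CS(=O)(=O)[N:8]=[N+:6]=[N-:4].CC(C)(C)OC[C:7]#[CH:1]>>CC(C)(C)OC[c:7]1[n:8](S(C)(=O)=O)[n:6][n:4][cH:1]1`. On the azide, N8 carries the methylsulfonyl group through its sulfur, N6 is the middle nitrogen, and N4 is the open end of the chain. On the alkyne, C7 carries a methylene group that leads through an oxygen to a tert-butyl group, and C1 is the end carbon with its one hydrogen. Reading across to the right-hand side, two new bonds form, N8-C7 and N4-C1. The product is drawn with a five-membered ring of three nitrogens and two carbons. The step drawn here, read from left to right, is a 1,3-dipolar cycloaddition of an azide to an alkyne.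

The saddle point and the minima on both sides were optimised at B3LYP-D3(BJ)/def2-SVP. Every other level here is a single point on those geometries. So your question splits into three. What does each other level do to the barrier, set against the level of the geometry? How high is the barrier at each level? And what reaction energy belongs to each? Before any number, one convention: unless something else is named, an energy here is an electronic energy at B3LYP-D3(BJ)/def2-SVP in the gas phase, and a barrier is counted from the separated molecules.

Begin with a change of basis set alone: set against B3LYP-D3(BJ)/def2-SVP, B3LYP-D3(BJ)/def2-TZVP//B3LYP-D3(BJ)/def2-SVP raises the barrier, counted from the separated molecules, by 7.8 kcal/mol, both in electronic energy in the gas phase. Now a change of functional on the same basis set: set against B3LYP-D3(BJ)/def2-SVP, PBE0-D3(BJ)/def2-SVP//B3LYP-D3(BJ)/def2-SVP moves the barrier, counted from the separated molecules, by 0.7 kcal/mol, which counts as about the same, both in electronic energy in the gas phase. Then comes a level with another functional and another basis set: set against B3LYP-D3(BJ)/def2-SVP, ωB97M-V/def2-TZVP//B3LYP-D3(BJ)/def2-SVP raises the barrier, counted from the separated molecules, by 10.5 kcal/mol, both in electronic energy in the gas phase. Two levels remain, both built on one other functional, and the first keeps the basis set of the geometry's level: set against B3LYP-D3(BJ)/def2-SVP, ωB97X-D/def2-SVP//B3LYP-D3(BJ)/def2-SVP raises the barrier, counted from the separated molecules, by 5.2 kcal/mol, both in electronic energy in the gas phase. The second pairs that functional with the basis set met at the start: set against B3LYP-D3(BJ)/def2-SVP, ωB97X-D/def2-TZVP//B3LYP-D3(BJ)/def2-SVP raises the barrier, counted from the separated molecules, by 12.7 kcal/mol, both in electronic energy in the gas phase.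

As for the heights themselves, taken in the same order, with the saddle point and the minima on both sides kept as optimised at B3LYP-D3(BJ)/def2-SVP, the barrier in electronic energy above the separated molecules in the gas phase comes to 6.0 kcal/mol at B3LYP-D3(BJ)/def2-SVP, 13.8 kcal/mol at B3LYP-D3(BJ)/def2-TZVP, 6.7 kcal/mol at PBE0-D3(BJ)/def2-SVP, 16.6 kcal/mol at ωB97M-V/def2-TZVP, 11.3 kcal/mol at ωB97X-D/def2-SVP and 18.7 kcal/mol at ωB97X-D/def2-TZVP.

What lies between the two sides of the drawing, once each molecule has relaxed on its own? The level of the geometry gives a reaction energy of -72.8 kcal/mol in electronic energy between the separate, relaxed molecules of the two sides at B3LYP-D3(BJ)/def2-SVP in the gas phase. Next comes a reaction energy of -61.2 kcal/mol in electronic energy between the separate, relaxed molecules of the two sides at B3LYP-D3(BJ)/def2-TZVP//B3LYP-D3(BJ)/def2-SVP in the gas phase. The third entry is a reaction energy of -81.0 kcal/mol in electronic energy between the separate, relaxed molecules of the two sides at PBE0-D3(BJ)/def2-SVP//B3LYP-D3(BJ)/def2-SVP in the gas phase. Then stands a reaction energy of -68.3 kcal/mol in electronic energy between the separate, relaxed molecules of the two sides at ωB97M-V/def2-TZVP//B3LYP-D3(BJ)/def2-SVP in the gas phase. The last two are a reaction energy of -77.7 kcal/mol in electronic energy between the separate, relaxed molecules of the two sides at ωB97X-D/def2-SVP//B3LYP-D3(BJ)/def2-SVP in the gas phase, and a reaction energy of -66.5 kcal/mol in electronic energy between the separate, relaxed molecules of the two sides at ωB97X-D/def2-TZVP//B3LYP-D3(BJ)/def2-SVP in the gas phase.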